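The bonds to be made in `C[C:1]#[N+:4][CH2-:5].COC[C:2]#[N:6]>>COC[C:2]1=[N:6][CH2:5][N:4]=[C:1]1C` are C1-C2 and C5-N6, and nothing is drawn as breaking. As drawn, from left to right, this step is a 1,3-dipolar cycloaddition of a nitrile ylide to a cyano group. The ylide is a chain of three atoms: C1 carries a methyl group and a triple bond to N4, which bears the positive charge, and N4 is singly bonded to C5, a methylene end with the negative charge. The partner is methoxyacetonitrile, whose cyano carbon C2 carries a methoxymethyl group and is triply bonded to the cyano nitrogen N6. The product is a neutral five-membered ring in which C2-N6 is drawn double, N4 is double-bonded to C1, and C5 is a methylene between the two nitrogens. Barriers from the separated molecules, in electronic energy, in the gas phase, on geometries optimised at B3LYP-D3(BJ)/def2-SVP. This step's barrier reads 7.6 kcal/mol at B3LYP/def2-SVP and 2.2 kcal/mol at B3LYP-D3(BJ)/def2-SVP, a move by -5.4 kcal/mol. In its class 34 steps are computed alike, median move -6.2 kcal/mol; eight of ten moves range from -8.2 kcal/mol to -5.1 kcal/mol: this step lies inside that span. The barrier at B3LYP-D3(BJ)/def2-SVP of a next step computed alike is estimated by its barrier at B3LYP/def2-SVP with the class's median added, give or take 2.0 kcal/mol: in eight of ten cases or more a counted step stayed within the allowance. Before anything is added, this step's two barriers stand 5.4 kcal/mol apart; the sum with the median, 1.4 kcal/mol, is 0.8 kcal/mol off, within the allowance. This step is itself among the 34 steps counted.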